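The reaction `CC(=O)[C:2](C)=[N+:3]=[N-:7].COC(=O)C[C:9]#[CH:8]>>COC(=O)C[C:9]1=[CH:8][N:7]=[N:3][C@:2]1(C)C(C)=O` has to make two new bonds: C2-C9 forms between the diazo carbon and the internal alkyne carbon, and N7-C8 forms between the terminal nitrogen and the terminal alkyne carbon. At the same atoms, C2-N3 drops to a single bond and C9-C8 drops to a double bond. One reactant is a diazo ketone. Its C2 carries a methyl group and an acetyl group, whose carbonyl carbon is bonded directly to C2, and it is doubly bonded to N3. N3, the central atom of the chain, bears the formal positive charge, and N7, at the end of the chain, bears the formal negative charge. The other reactant is a terminal alkyne that is also a methyl ester. Its C8 carries one hydrogen, and its C9 carries a methylene group, which in turn carries the methyl ester group; the ester carbonyl carbon stands two bonds from C9. The product holds a new ring of five atoms, made of C2, N3, N7, C8 and C9, and C2 is now a saturated carbon with four single bonds.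

Of this reaction's class 44 reactions are computed by us and summarised on a card (the numbers of one class's reactions, counted together); each is, as drawn, a 1,3-dipolar cycloaddition of a diazo compound to an alkyne; all of them pair a diazo compound with a terminal alkyne; for each the path counted is the one that bonds the substituted carbon of the alkyne to the carbon end of the dipole. Electronic energies throughout, at ωB97M-V/def2-TZVP//B3LYP-D3(BJ)/def2-SVP in the gas phase; barriers are measured from the separated molecules. With 15.3 kcal/mol as their median, eight of ten of the card's barriers fall between 12.3 kcal/mol and 18.8 kcal/mol. With each member left out in turn, the median of the others misses its barrier by 2.6 kcal/mol on the mean and comes within two kcal/mol for 55% of them. Estimated from the other members alone, this reaction's barrier is 15.6 kcal/mol. The barrier that the calculation finds for this reaction is 14.5 kcal/mol. Among the card's barriers this one lies inside the span that holds eight of ten. The estimate missed by 1.1 kcal/mol, too high; that is smaller than the card's mean error of 2.6 kcal/mol. At the saddle point, the card has C2-C9 between 2.24 Å and 2.34 Å in eight of ten reactions and estimates 2.27 Å; calculated: 2.30 Å; the card has N7-C8 between 2.12 Å and 2.33 Å in eight of ten reactions and estimates 2.30 Å; calculated: 2.16 Å.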